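The structure drawn is `[C@@:3]1([CH3:1])([C:9]([N:5](Cc2ccc(cc2)Cl)C)=O)C[CH2:4][N:7]1[C:10]([CH2:8][c:6]1cnc2n1cccc2)=[O:2]`. Begin at the chlorine on the benzene ring, which sits opposite the benzylic carbon. That carbon leads to N5, which also carries a methyl group. N5 is an amide nitrogen with carbonyl carbon C9, and C9 is bonded to C3, a quaternary ring carbon bearing the methyl carbon C1. C3 belongs to a four-membered ring made of C3, an unlabelled methylene, the methylene C4 and N7. N7 carries no hydrogen; its three bonds go to C3, C4 and C10. C10 bears O2 and the methylene C8, and C8 leads to C6 of a fused aromatic system, a five-membered ring sharing a bridgehead nitrogen with a six-membered ring.

What happens here is a rotation around the carbon-nitrogen bond in a tertiary amide. The moving part is C10-N7, with the ring carbons C3 and C4 on its nitrogen end and O2 and C8 on its carbon end. The energies and coordinates were taken from a neural network potential, OrbMol v2.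

The drawing leaves several questions open. Which ring carbon stands on the side of O2 at each end? Does N7 stay in the plane of its three neighbours at the top? Do C9-C3 and C10-C8 stay still? What does the passage cost?

Take the ring carbons first. The side of O2 is held by C3 before the turn and by C4 after the turn. Before the turn the dihedral angle O2-C10-N7-C4 is about 160°, at the saddle point 60°, after the turn about 10°. The torsion O2-C10-N7-C3 reads -48° in the transition state, against about 20° before the turn and about 170° after the turn. At the transition state both groups on N7 lean toward O2, one on each face of the carbonyl plane.

Then come the nitrogen and the carbonyl. C10-N7 runs from 1.35 Å through 1.43 Å in the transition state to 1.36 Å. At the transition state the total of the bond angles around N7 comes to about 330°; it is 352° before the turn and 358° after the turn. At the saddle point C10-O2 is 1.20 Å; it is 1.22 Å before the turn and 1.23 Å after the turn.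

Now the outer bonds. C10-C8 turns as well on the way. The torsion N7-C10-C8-C6 goes from about -170° through -54° in the transition structure to about 45°. C9-C3 turns as well on the way. Before the turn the dihedral angle N5-C9-C3-C1 is about 15°, at the saddle point 64°, after the turn about 85°.

Gas-phase electronic energy is meant, counted from the starting form, save where noted. The turn demands a climb of 11.5 kcal/mol in electronic energy to the saddle point. The path started from a single initial conformer. The same passage carries 11.9 kcal/mol as the free energy of activation at 298 K (low modes after Grimme). Just one of the two paths over the top was followed. Counted from the start, the final form is 3.0 kcal/mol higher in electronic energy. The potential was built to copy ωB97M-V/def2-TZVPD. In free energy at 298 K, end minus start is 4.0 kcal/mol. The final form faces 8.5 kcal/mol in electronic energy for the reverse step.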